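`C[C:8](C)([C:5](N)=[O:3])[NH:7]N`

The bond N7-C5 has to form, the bond C8-O3 has to form and the bond C8-N7 has to break in `C[C:8](C)([C:5](N)=[O:3])[NH:7]N>>C[C:8]1(C)[O:3][C:5]1(N)[NH:7]N`. By its class are meant the steps of two public data sets, computed anew, that share its pattern of bonds formed, broken and changed in order between the same elements.

What is the starting molecule? It is a primary amide. Its carbonyl carbon C5 bears O3 through a double bond, carries an amino group and is bonded to C8. C8 is a quaternary carbon: it carries two methyl groups, C5 and N7. N7 bears one hydrogen and the terminal nitrogen of a hydrazinyl group. The molecule has no ring and no formal charge.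

Which bonds change, and between which atoms? Two bonds form, N7-C5 and C8-O3, and one breaks, C8-N7. C5-O3 drops to a single bond. The hydrazinyl group passes from C8 to C5 through its atom N7, and O3 becomes bonded to C8 while it stays bonded to C5.

What is new in the product? It is an oxirane: C8, O3 and C5 make a three-membered ring. C5 now bears the amino group and the hydrazinyl group, and C8 bears the two methyl groups and O3.

What stays as it was? C8 and C5 are bonded to each other in both structures. N7 keeps its hydrogen and its terminal nitrogen, and the amino group stays on C5. Both structures are neutral, and no hydrogen changes its atom as drawn.

What shape do the reacting atoms take on the path? At the saddle point they form a ring of four atoms.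

Gas phase, electronic energies, barriers from the minimum at the reactant end of the path; the geometries come from B3LYP-D3(BJ)/def2-SVP. -2.5 kcal/mol: by so much this step's barrier moves from M06-2X/def2-TZVP, 80.6 kcal/mol, to ωB97M-V/def2-TZVP, 78.1 kcal/mol. Eight of ten of the 96 steps of its class computed alike show a move between -2.4 kcal/mol and +0.5 kcal/mol, with a median of -0.6 kcal/mol: this step lies under the lower end of that span. The barrier at M06-2X/def2-TZVP with the class's median added came within 1.8 kcal/mol of the barrier at ωB97M-V/def2-TZVP in eight of ten or more of these steps: allow for as much on a next step of the class. For this step the sum is 80.0 kcal/mol and the barrier at ωB97M-V/def2-TZVP 78.1 kcal/mol: 1.9 kcal/mol apart, outside the allowance; with nothing added the two barriers lie 2.5 kcal/mol apart; this step is one of the 96 steps counted.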